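The forecaster thought at once of a four-centre addition of dihydrogen to a carbon-oxygen single bond. The structures as drawn set the frame. The reactants are the four-membered ring `[H]/N=C1\C[C:2](=O)[O:1]1` and dihydrogen, `[H][H]`. The ring holds four atoms: the oxygen O1, the carbonyl carbon C2, a methylene carbon, and a carbon that carries an exocyclic imine group. The product is the single open chain `[H]/N=C(\C[CH:2]=O)[OH:1]`. Four bonds change between the two sides. C2-Ha forms and O1-Hb forms, while Hb-Ha breaks and C2-O1 breaks. With C2-O1 gone the ring is open, C2 has become an aldehyde carbon, and O1 carries a hydroxyl hydrogen on the imine carbon. The four reacting atoms form a ring of four at the transition state.

The forecaster reasoned that dihydrogen would split unevenly, with Ha expected to go to C2 as a hydride-like hydrogen. It reasoned that Hb would go to O1 as a proton-like hydrogen. For the barrier the forecaster argued that such an addition should be costly, because a strong and poorly polarizable bond would have to give in a cramped rhomboid. Against this the forecaster held that opening the small ring should release energy. The forecaster thought that the negative charge building on O1 would be stabilized by the neighbouring imine double bond. The forecaster judged that the carbonyl group should make C2 a good acceptor of hydride. The forecaster concluded that these helps would leave an uncatalysed thermal addition still expected to need a high barrier. For the geometry the forecaster pictured Hb-Ha stretched but still holding, and it pictured C2-Ha as roughly in the middle of its formation. The forecaster argued that a strong push toward the product and a moderate reorganisation of bonds should place the transition state centrally.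

Next to this stands the saddle point of the calculation. Its four-membered ring of reacting atoms has lengths of 1.66 Å for C2-Ha and 1.48 Å for O1-Hb and 0.89 Å for Hb-Ha and 2.06 Å for C2-O1 at the transition state. How these distances translate into bonding needs a definition: by bond order is meant the Wiberg bond order in the IAO basis, by charge the IAO charge, at B3LYP-D3(BJ)/def2-SVP on the data set's geometries. For the two forming bonds the calculation gives a bond order of 0.25 for C2-Ha at the transition state and a bond order of 0.21 for O1-Hb. For the two breaking bonds, the bond order of Hb-Ha at the transition state, 0.54, is larger than that of C2-O1, 0.28. On each bond's share of its change: C2-O1 has made 73% of its change in bond order at the transition state, and Hb-Ha has made 46% of its change in bond order. For the new bonds, C2-Ha has made 27% of its change in bond order, and O1-Hb has made 26% of its change in bond order. Over the whole set, the four forming and breaking bonds have made 43% of their change in bond order on average. The charges speak to the question of how the two hydrogens differ. On them the calculation gives a charge of -0.06 e on Ha and a charge of 0.19 e on Hb. On the heavy atoms it gives a charge of -0.53 e on O1 and a charge of 0.49 e on C2.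

The remaining question is the height of the saddle point, and for that a convention is needed: barriers are counted from the separate reactants, each as the data set optimised it on its own; unless something else is named they are given in electronic energy, in the gas phase, at B3LYP-D3/TZVP. The energies are the RGD1 data set's own, at B3LYP-D3/TZVP; the set assigned the saddle point to this reaction with a trained classifier and reports no path followed from it at a DFT level; bond orders and charges are ours, at B3LYP-D3(BJ)/def2-SVP on the data set's geometries. For the forward direction the calculation gives a barrier of 55.1 kcal/mol in electronic energy at B3LYP-D3/TZVP in the gas phase (above the separate reactants, each as the data set optimised it on its own). Between the two sides it gives a reaction energy of -24.3 kcal/mol in electronic energy at B3LYP-D3/TZVP in the gas phase (between the molecules of the two sides, each as the data set optimised it on its own). For the back reaction, the closing of the ring with release of dihydrogen, it gives a 79.4 kcal/mol reverse barrier in electronic energy at B3LYP-D3/TZVP in the gas phase (above the product as the data set optimised it on its own).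

The guesses can now be taken one by one. On the energy, the blind forecast of 65.0 kcal/mol for the barrier in electronic energy at B3LYP-D3/TZVP in the gas phase (above the separate reactants, each as the data set optimised it on its own) came out 9.9 kcal/mol too high. On the new bond to carbon, the blind forecast of 1.50 Å for C2-Ha at the transition state came out 0.16 Å too short. On the bond within dihydrogen, the forecast of 1.05 Å for Hb-Ha came out 0.16 Å too long. On the look of the saddle point, the blind forecast that the transition state would be central holds: this is a central transition state.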